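On the board we have `Br/[C:2](=[CH:3]\CCC[CH:5]=[CH2:6])[CH:7]=[CH2:8]>>Br[C:2]1=[CH:7][CH2:8][CH2:6][C@H:5]2CCC[C@H:3]21`.

The forecaster thought of a diene and an alkene on seeing it. That diene would be the four carbons C2, C3, C7 and C8, and the alkene would be the terminal vinyl group of C5 and C6.

As drawn, from left to right, this step is an intramolecular Diels-Alder reaction.

Let us read the drawing together. C3 is joined to C5 through a chain of three methylene groups, and the bromine stands on C2. Two bonds form, C3-C5 and C8-C6. C2-C7 rises to a double bond, while C3-C2, C7-C8 and C5-C6 each drop to a single bond. The product has a five-membered ring fused to a six-membered ring. The transition state we follow is cis.

What would the climb cost? The forecaster judged that neither partner was electronically activated. It reasoned that the alkene was a plain terminal one and that the bromine offered no strong polarization of the diene. The forecaster concluded that the step would lean on being intramolecular, with the diene held near the alkene. The barrier should then sit where thermal cycloadditions of unactivated partners sit.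

Next the forecaster reasoned about the two forming bonds. The tether should pull C3 and C5 together and restrict their separation, so C3-C5 should be the shorter bond. C8-C6 would join two unconstrained terminal carbons, and the forecaster expected it to lag and stay longer. The forecaster pictured both forming bonds still open and the diene only partly flattened toward the product, and it concluded that the transition state would be central.

Now we turn to the calculation. From here on, the setting, unless another is named: electronic energy, ωB97X-D/def2-SVP//B3LYP-D3(BJ)/def2-SVP, the gas phase, with a barrier measured from the reactant at its lowest located minimum.

The climb to the saddle point comes out as a 26.5 kcal/mol barrier at ωB97X-D/def2-SVP//B3LYP-D3(BJ)/def2-SVP in the gas phase, in electronic energy, above the reactant at its lowest located minimum. The blind forecast of 27.0 kcal/mol for the barrier in electronic energy above the reactant at its lowest located minimum at ωB97X-D/def2-SVP//B3LYP-D3(BJ)/def2-SVP in the gas phase proved 0.5 kcal/mol too high, which counts as a hit.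

The path then runs on to the product, with a reaction energy of -44.7 kcal/mol at ωB97X-D/def2-SVP//B3LYP-D3(BJ)/def2-SVP in the gas phase, in electronic energy, between the reactant and the product, each at its lowest located minimum.

We go back to the saddle point itself. The optimised structure has C3-C5 at 2.32 Å at the transition state. The forecast of 2.18 Å for C3-C5 proved 0.14 Å too short, which counts as a hit.

At the other end of the new ring we find C8-C6 at 2.18 Å. The forecast of 2.32 Å for C8-C6 proved 0.14 Å too long, which counts as a hit. But the guess that C3-C5 would be the shorter bond, with C8-C6 lagging, does not hold: C8-C6 is the shorter of the two.

Walking on along the path, we meet C3-C5 at 1.56 Å at the product end of the path and C8-C6 at 1.53 Å.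

Now for bond orders and charges. The charges are IAO charges and the bond orders are of Wiberg's kind, in the IAO basis, at B3LYP-D3(BJ)/def2-SVP. Along the path the bonds change in one stage.

The saddle point carries C3-C5 with a bond order of 0.31 at the transition state and C8-C6 with a bond order of 0.40. Among the bonds of the old diene we read C2-C7 with a bond order of 1.36, C3-C2 with a bond order of 1.49 and C7-C8 with a bond order of 1.49. The old alkene bond stands as C5-C6 with a bond order of 1.53.

At the alkene terminus we set C6 with a charge of -0.29 e at the reactant end of the path beside C6 with a charge of -0.27 e at the transition state. The diene terminus has C8 with a charge of -0.28 e at the reactant end of the path and C8 with a charge of -0.24 e at the transition state.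

How far along is all this? C3-C5 stands at 32% of its change in bond order, and C8-C6 stands at 39% of its change in bond order. The two forming bonds have made 36% of their change in bond order on average, with a synchronicity of 0.90 at the transition state.

The blind forecast that the transition state would be central does not hold: this is an early transition state. For steps of this kind the more reliable ωB97M-V/def2-TZVP puts the reaction energy about 5 kcal/mol higher than ωB97X-D/def2-SVP does, which would make it about -40 kcal/mol for this step.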